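What is the barrier for `O=[C:4]=[CH:5]F` adding to `CC(C)OC[CH:8]=[O:7]`, and is there one number for it?

Begin with the bonds. C5-C8 forms, linking the fluorine-bearing carbon of `O=[C:4]=[CH:5]F` to the carbonyl carbon of `CC(C)OC[CH:8]=[O:7]`. C4-O7 forms as well. C5-C4 drops to a single bond, and C8-O7 drops to a single bond. The product `CC(C)OC[C@H]1OC(=O)[C@@H]1F` holds a four-membered ring.

This step passes over a saddle point, and every barrier we quote belongs to that one structure. How high is it, and what changes when we change the kind of energy? We need a convention to start from: energies are given in electronic energy at ωB97M-V/def2-TZVP//B3LYP-D3(BJ)/def2-SVP in the gas phase, unless something else is named, and a barrier is counted from the separated molecules. For the bare electronic energy, the calculation places the saddle point at a barrier in electronic energy above the separated molecules at ωB97M-V/def2-TZVP//B3LYP-D3(BJ)/def2-SVP in the gas phase that comes to 10.9 kcal/mol.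

Now let the molecules vibrate. What does zero-point energy do? Going from electronic energy to electronic energy with zero-point energy at B3LYP-D3(BJ)/def2-SVP in the gas phase raises the barrier, counted from the separated molecules, by 1.7 kcal/mol. The computed figure of this kind is a barrier in electronic energy with zero-point energy above the separated molecules at ωB97M-V/def2-TZVP//B3LYP-D3(BJ)/def2-SVP in the gas phase that comes to 12.6 kcal/mol.

And enthalpy? Going from electronic energy to enthalpy at B3LYP-D3(BJ)/def2-SVP in the gas phase moves the barrier, counted from the separated molecules, by 1.0 kcal/mol, which counts as about the same. That kind of energy gives a barrier in enthalpy above the separated molecules at ωB97M-V/def2-TZVP//B3LYP-D3(BJ)/def2-SVP in the gas phase that comes to 11.9 kcal/mol.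

Free energy is the next kind on our way. Going from electronic energy to free energy (harmonic, 1 atm) at B3LYP-D3(BJ)/def2-SVP in the gas phase raises the barrier, counted from the separated molecules, by 13.6 kcal/mol. The calculation arrives at a barrier in free energy (harmonic, 1 atm) above the separated molecules at ωB97M-V/def2-TZVP//B3LYP-D3(BJ)/def2-SVP in the gas phase that comes to 24.6 kcal/mol.

Free energy also depends on how soft vibrations are handled. In the treatment of low modes after Grimme, each vibration's entropy is placed between that of a harmonic oscillator and that of a free rotor, moving toward the rotor as the vibration softens, while zero-point energy and enthalpy stay harmonic. With that treatment, going from electronic energy to free energy (low modes after Grimme, 1 atm) at B3LYP-D3(BJ)/def2-SVP in the gas phase raises the barrier, counted from the separated molecules, by 14.7 kcal/mol. This treatment yields a barrier in free energy (low modes after Grimme, 1 atm) above the separated molecules at ωB97M-V/def2-TZVP//B3LYP-D3(BJ)/def2-SVP in the gas phase that comes to 25.6 kcal/mol.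

The final choice is the standard state. Going from electronic energy to free energy (harmonic, 1 M) at B3LYP-D3(BJ)/def2-SVP in the gas phase raises the barrier, counted from the separated molecules, by 11.8 kcal/mol. For the harmonic treatment, that makes a barrier in free energy (harmonic, 1 M) above the separated molecules at ωB97M-V/def2-TZVP//B3LYP-D3(BJ)/def2-SVP in the gas phase that comes to 22.7 kcal/mol. Keeping this standard state and returning to the low modes after Grimme, going from electronic energy to free energy (low modes after Grimme, 1 M) at B3LYP-D3(BJ)/def2-SVP in the gas phase raises the barrier, counted from the separated molecules, by 12.8 kcal/mol. Our final entry is a barrier in free energy (low modes after Grimme, 1 M) above the separated molecules at ωB97M-V/def2-TZVP//B3LYP-D3(BJ)/def2-SVP in the gas phase that comes to 23.7 kcal/mol.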